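Notes to self on this step. Start with the drawing: `CC/[CH:2]=[N+:9](/C)[O-:5].CN(C)C(=O)[C:3]#[CH:7]>>CC[C@@H:2]1[N:9](C)[O:5][CH:7]=[C:3]1C(=O)N(C)C`. C2 carries an ethyl group and one hydrogen, and it is double-bonded to N9. N9 carries a methyl group and O5, with a formal plus on N9 and a formal minus on O5. In the other molecule, C3 carries the dimethylamide group and C7 carries only a hydrogen, and a triple bond joins the two. As drawn, from left to right, this step is a 1,3-dipolar cycloaddition of a nitrone to an alkyne. Two bonds form, C2-C3 and O5-C7, and a five-membered ring closes through C2, N9, O5, C7 and C3. C2-N9 drops to a single bond, and the triple bond C3-C7 becomes a double bond.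

The forecaster reasoned that the lone pair of the amide nitrogen would compete with the alkyne for conjugation. It judged the alkyne to be only moderately activated. The ethyl group on C2 should raise the barrier slightly. The dipole would have to distort to reach the transition state. The forecaster assumed that attractive dispersion would pull the barrier down somewhat. The forecaster reasoned that two new sigma bonds would release energy, and it thought that the weak nitrogen-oxygen bond in the ring would temper this.

Convention from here on: unless something else is named, barriers are counted from the separated molecules and given in electronic energy, in the gas phase, at ωB97M-V/def2-TZVP//B3LYP-D3(BJ)/def2-SVP. The calculation gives an 8.3 kcal/mol barrier at ωB97M-V/def2-TZVP//B3LYP-D3(BJ)/def2-SVP in the gas phase, in electronic energy, above the separated molecules. The blind forecast of 14.0 kcal/mol for the barrier in electronic energy above the separated molecules at ωB97M-V/def2-TZVP//B3LYP-D3(BJ)/def2-SVP in the gas phase lies 5.7 kcal/mol over the calculated value.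

Now walk along the kinds of energy for that same saddle point. Next comes a 9.4 kcal/mol barrier at ωB97M-V/def2-TZVP//B3LYP-D3(BJ)/def2-SVP in the gas phase, in electronic energy with zero-point energy, above the separated molecules. One rung on stands a 9.0 kcal/mol barrier at ωB97M-V/def2-TZVP//B3LYP-D3(BJ)/def2-SVP in the gas phase, in enthalpy, above the separated molecules. The rung after that holds a 22.0 kcal/mol barrier at ωB97M-V/def2-TZVP//B3LYP-D3(BJ)/def2-SVP in the gas phase, in free energy (harmonic, 1 atm), above the separated molecules. Changing the treatment of the low modes brings a 23.1 kcal/mol barrier at ωB97M-V/def2-TZVP//B3LYP-D3(BJ)/def2-SVP in the gas phase, in free energy (low modes after Grimme, 1 atm), above the separated molecules. A standard state is the reference that a free energy is tied to, and for dissolved species that reference is a fixed molar concentration of each species. On that reference stands a 20.1 kcal/mol barrier at ωB97M-V/def2-TZVP//B3LYP-D3(BJ)/def2-SVP in the gas phase, in free energy (harmonic, 1 M), above the separated molecules. Its partner with the other low-mode treatment is a 21.2 kcal/mol barrier at ωB97M-V/def2-TZVP//B3LYP-D3(BJ)/def2-SVP in the gas phase, in free energy (low modes after Grimme, 1 M), above the separated molecules.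

Now the zero of the count. The two partners can also sit together as a complex, and the count can start there. That start gives a 16.5 kcal/mol barrier at ωB97M-V/def2-TZVP//B3LYP-D3(BJ)/def2-SVP in the gas phase, in electronic energy, above the complex of the two partners. The same start also carries an 18.5 kcal/mol barrier at ωB97M-V/def2-TZVP//B3LYP-D3(BJ)/def2-SVP in the gas phase, in free energy (harmonic, 1 M), above the complex of the two partners. The geometry level has its own gap between these two zeros. Counted from the complex of the two partners the barrier in electronic energy at B3LYP-D3(BJ)/def2-SVP in the gas phase is 10.5 kcal/mol higher than counted from the separated molecules. One caution: in a basis of this size each partner borrows the other's basis functions once the two are close, which lowers the complex and the transition state by a few kcal/mol against the separated molecules (basis-set superposition).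

Now where the step leads. The path ends at a -44.3 kcal/mol reaction energy at ωB97M-V/def2-TZVP//B3LYP-D3(BJ)/def2-SVP in the gas phase, in electronic energy, between the minima at the two ends of the path. The geometry level gives a -42.2 kcal/mol reaction energy at B3LYP-D3(BJ)/def2-SVP in the gas phase, in electronic energy, between the minima at the two ends of the path. The last entry is a -52.1 kcal/mol reaction energy at ωB97M-V/def2-TZVP//B3LYP-D3(BJ)/def2-SVP in the gas phase, in electronic energy, between the separate, relaxed molecules of the two sides. The blind forecast of -40.0 kcal/mol for the reaction energy in electronic energy between the separate, relaxed molecules of the two sides at ωB97M-V/def2-TZVP//B3LYP-D3(BJ)/def2-SVP in the gas phase lies 12.1 kcal/mol over the calculated value.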